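The step as drawn is `OC[c:8]1nc[cH:7][n:3][n:5]1.CC(=O)OCC[C:6]#[CH:9]>>CC(=O)OCC[c:6]1[c:8](CO)nc[cH:7][cH:9]1.[N:3]#[N:5]`. The ring of `OC[c:8]1nc[cH:7][n:3][n:5]1` has six members, three of them nitrogen and three carbon. N3 and N5 are bonded to each other. C8 stands next to N5 and carries a hydroxymethyl group; its other ring neighbour is the unlabelled nitrogen. C7 stands next to N3 and carries a hydrogen; its other ring neighbour is the unlabelled ring carbon. That carbon carries a hydrogen too and is bonded to the unlabelled nitrogen. Two ring atoms lie between C8 and C7 on either side.

In `CC(=O)OCC[C:6]#[CH:9]` the triple bond joins C6 and C9. C9 carries a hydrogen and stands at the end of the chain; C6 carries a two-carbon chain that ends in the ester group.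

Comparing the two sides of the arrow, C8-C6 and C7-C9 are new bonds, while C8-N5 and N3-C7 are lost. N3 and N5 leave as a pair in `N#N`. The ring of `CC(=O)OCC[c:6]1[cH:9][cH:7]cn[c:8]1CO` has six members as well, one of them nitrogen. It holds C6, C7, C8, C9 and the two unlabelled ring atoms. There the hydroxymethyl group on C8 and the chain on C6 stand on neighbouring ring atoms. Neither the ester group nor the hydroxymethyl group holds a bond that changes as drawn.

The step drawn here, read from left to right, is a Diels-Alder reaction of a triazine or pyridazine with an alkyne in which dinitrogen leaves in the same kinetic step. From the saddle point the path followed at this level leads down to the aromatic ring and dinitrogen and passes the bicyclic adduct's geometry without stopping at a minimum.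

Two conventions hold from here on. Unless something else is named, an energy here is an electronic energy at B3LYP-D3(BJ)/def2-SVP in the gas phase and a barrier is counted from the complex of the two partners. Bond orders are Wiberg bond orders in the IAO basis.

Where on the path does the transition state lie? The transition state comes at 17% of the stretch of the path in which the bonds change. Early or late is judged here by the bond orders: on average the four forming and breaking bonds have come 20% of their way at the transition state (early under 40%, late over 60%), which makes it early; the place on the way, in per cent of the stretch, is a second measure.

How high is that saddle point? The calculation gives a 25.8 kcal/mol barrier above the complex of the two partners, in electronic energy at B3LYP-D3(BJ)/def2-SVP in the gas phase. Beside it stands a 27.9 kcal/mol barrier above the complex of the two partners, in electronic energy at ωB97M-V/def2-TZVP//B3LYP-D3(BJ)/def2-SVP in the gas phase. The path runs in two stages through a single transition state, with no minimum between them.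

Keep C7 with C9 and C8 with C6 in view: the point at 25% of the stretch of the path in which the bonds change has an electronic energy at B3LYP-D3(BJ)/def2-SVP in the gas phase of 21.7 kcal/mol above the complex of the two partners, with 2.20 Å for C8-C6 (bond order 0.46), 1.87 Å for C7-C9 (0.64), 1.40 Å for C8-N5 (1.15), 1.42 Å for N3-C7 (1.12).

Do C8-C6, C7-C9, C8-N5 and N3-C7 change together or one after the other? Along the path C7-C9 changes before C8-N5, and along the path N3-C7 lags behind C8-C6. Along the path N3-C7 and C8-N5 change together.

Stay with C8-N5 and N3-C7: the point at 75% of the stretch of the path in which the bonds change has an electronic energy at B3LYP-D3(BJ)/def2-SVP in the gas phase of 28.4 kcal/mol below the complex of the two partners, with 1.47 Å for C8-C6 (bond order 1.11), 1.45 Å for C7-C9 (1.18), 1.85 Å for C8-N5 (0.47), 1.87 Å for N3-C7 (0.47).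

From the point at 75% of that stretch the energy has 61.4 kcal/mol yet to fall to the minimum at the product end of the path. The calculation finds a reaction energy that comes to -89.8 kcal/mol between the minima at the two ends of the path, in electronic energy at B3LYP-D3(BJ)/def2-SVP in the gas phase.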